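`[H]/N=[C:8]1\[N:9]=[CH:2]C\[C:6]1=N/[H]`

Two imino groups sit on the directly bonded ring carbons C6 and C8 of the reactant, and the ring nitrogen N9 next to C8 carries a double bond to C2: `[H]/N=[C:8]1\[N:9]=[CH:2]C\[C:6]1=N/[H]>>[H]/N=[C:6]1\C[CH:2]1[N:9]=[C:8]=N`. Sorted by what happens to the bonds, this step stands with steps that start from one molecule, from two public data sets, recomputed at one level, in which likewise a carbon-carbon bond forms, a carbon-carbon bond breaks, a carbon-nitrogen single bond becomes a double bond and a carbon-nitrogen double bond becomes a single bond. The sorting looks at the changing bonds and at which of them share an atom, at nothing beyond in the molecule; the members hold up to 10 non-hydrogen atoms. The reactant is a five-membered ring of four carbons and one nitrogen, and it carries no formal charge. C2 bears one hydrogen, a methylene carbon links C2 to C6, and each imino nitrogen bears one hydrogen. One molecule gives one molecule here, and the two are isomers. C6-C2 forms between two ring carbons that are already linked through the methylene carbon. C8-C6, the bond joining the two carbons with imino groups, breaks, and the five-membered ring opens. C8-N9 rises to a double bond, and C2-N9 drops to a single bond. At the saddle point the reacting atoms C2, C6, C8 and N9 form a ring of four atoms. New in the product is a three-membered ring of C2, C6 and the methylene carbon. C2 now bears a carbodiimide chain through N9, and C8, the centre of that chain, now bears double bonds to two nitrogens. Measured from the minimum at the reactant end of the path, the two barriers share one level, B3LYP-D3(BJ)/def2-SVP, which also gave geometries and harmonic frequencies; the gas counts as ideal, 1 atm, 298.15 K; in this class one molecule passes through the saddle point. The Gibbs free energy of activation is the electronic barrier plus the changes in zero-point energy and thermal enthalpy, plus the entropy term, which is minus the temperature times the change in entropy. In electronic energy the barrier is 95.2 kcal/mol, in free energy 91.2 kcal/mol: this step's correction comes to -4.0 kcal/mol. -0.6 kcal/mol is the entropy term by itself: translation and nearly all rotation of the single molecule carry through to the saddle point unchanged. Counted over 139 of the class's steps, the correction has a median of -2.2 kcal/mol; the middle four fifths reach from -4.0 kcal/mol to -0.6 kcal/mol; the step told here lies at the lower end of that range. Taking 2.2 kcal/mol off the electronic barrier of each of these steps gave the one in free energy to within 1.8 kcal/mol in at least four cases in five: the margin to keep. For this step the median correction gives 93.0 kcal/mol, the computed barrier 91.2 kcal/mol: a gap of 1.8 kcal/mol, inside the margin.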